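Look at the reactant `[H]/N=C(\[N:7]=[N:8]\[H])[CH:6]([CH:9]=C)[NH2:2]` and the product `[H]/N=C([N:7]([NH2:8])[CH:9]=C)/[CH:6]=[N:2]/[H]` side by side. On seeing these structures, the forecaster thought of two events coupled in a single step around the carbon that sits between C6 and N7. The forecaster pictured the vinyl group as shifting from carbon to nitrogen through a small cyclic arrangement. It reasoned that the hydrogen would be handed over through a six-membered array, and that this would be the easy part of the job.

What can you read off the drawings yourself? The vinyl carbon C9 is bonded to C6 in the reactant and to N7 in the product: C6-C9 breaks and N7-C9 forms. The amino hydrogen H2 changes its partner as well: N2-H2 breaks and N8-H2 forms. The bond C6-N2 rises to a double bond, and N7-N8 drops to a single bond.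

How high would the barrier be? The forecaster reasoned that the vinyl shift should decide the height. It thought that the bonds gained in the product would give some driving force, but that this help should not be enough to bring the barrier down to an ordinary value. And the geometry at the saddle point? The forecaster argued that breaking and making at C9 should be tightly coupled and of like strength. Both partial bonds were expected to be long and close in length, with the breaking one expected to be a little the longer. From that balance the forecaster concluded that the transition state would be central.

Now to the calculation, geometry before anything else. At the migrating carbon the saddle point shows C6-C9 measuring 2.26 Å at the transition state and N7-C9 measuring 1.86 Å. These two lengths lie further apart than forecast. At the hydrogen it shows N2-H2 measuring 1.03 Å and N8-H2 measuring 1.93 Å. How far has each bond come? A word on conventions: charges are IAO charges and bond orders are Wiberg bond orders in the IAO basis, at B3LYP-D3(BJ)/def2-SVP on the data set's geometries. For the carbon shift, C6-C9 has made 71% of its change in bond order at the transition state, and N7-C9 has made 48% of its change in bond order. Breaking and making at C9 are thus less evenly matched than forecast. For the hydrogen, N2-H2 has made 14% of its change in bond order, and N8-H2 has made 11% of its change in bond order. Over all of them, on average the four forming and breaking bonds stand at 36% of their change in bond order.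

Next you need the energies, and with them their convention: barriers are counted from the reactant as the data set optimised it on its own; unless something else is named they are given in electronic energy, in the gas phase, at B3LYP-D3/TZVP. The RGD1 data set reports no path followed from this saddle point at a DFT level; it assigned the saddle point to this reaction with a trained classifier; the energies, at B3LYP-D3/TZVP, are the set's own, and the bond orders and charges are ours, at B3LYP-D3(BJ)/def2-SVP on the set's geometries. The calculation gives a 63.9 kcal/mol barrier in electronic energy at B3LYP-D3/TZVP in the gas phase (above the reactant as the data set optimised it on its own). Between the two sides it gives a -9.2 kcal/mol reaction energy in electronic energy at B3LYP-D3/TZVP in the gas phase (between the molecules of the two sides, each as the data set optimised it on its own). For the way back it gives a 73.1 kcal/mol reverse barrier in electronic energy at B3LYP-D3/TZVP in the gas phase (above the product as the data set optimised it on its own).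

Now the verdicts, item by item. On the barrier: the blind forecast of 52.0 kcal/mol for the barrier in electronic energy at B3LYP-D3/TZVP in the gas phase (above the reactant as the data set optimised it on its own) was 11.9 kcal/mol too low. On the forming bond at C9: the blind forecast of 2.05 Å for N7-C9 at the transition state was 0.19 Å too long. On the breaking bond at C9: the forecast of 2.12 Å for C6-C9 was 0.14 Å too short, which counts as a hit. On the position of the saddle point: the blind forecast that the transition state would be central does not hold: the transition state is early.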